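The bonds to make and to break carry their atom labels in this drawing: `C[C:5](C)=[C:4]=O.CC[C:8](C)=[C:6]=O>>CC[C@@:8]1(C)[C:4](=O)[C:5](C)(C)[C:6]1=O`. The step drawn here, read from left to right, is a [2+2] cycloaddition of two ketenes to a cyclobutane-1,3-dione. C5-C6 and C4-C8 are the two bonds to make. On the left stand two separate ketenes. In `C[C:5](C)=[C:4]=O`, C5 is double-bonded to C4, and C4 is double-bonded to its oxygen. C5 carries two methyl groups. In `CC[C:8](C)=[C:6]=O`, C8 is double-bonded to C6, and C6 is double-bonded to its oxygen. C8 carries a methyl group and an ethyl group. Each new bond joins the central carbon of one ketene to the substituted end of its partner: C5-C6 ties the dimethyl end C5 to the central carbon C6, and C4-C8 ties the central carbon C4 to the methyl-and-ethyl end C8. No bond on the drawing breaks outright. Each ketene gives up one bond of its carbon-carbon double bond: C5-C4 drops to a single bond, and C8-C6 drops to a single bond. On the right stands one molecule, `CC[C:8]1(C)[C:4](=O)[C:5](C)(C)[C:6]1=O`, with a ring of four carbon atoms. The ring runs C4, C5, C6, C8, so the ketone carbons C4 and C6 are separated by C5 on one side and by C8 on the other. Energies, geometries and harmonic frequencies alike come from B3LYP-D3(BJ)/def2-SVP, gas phase; each reaction energy is the difference between the separate, relaxed molecules of the two sides: what the product side has, less what the reactant side has; in this class two molecules become one. In electronic energy the reaction energy is -33.4 kcal/mol, with zero-point energy -30.1 kcal/mol: this step's correction comes to +3.3 kcal/mol. Every vibration keeps some energy even at absolute zero, its zero-point energy; where two molecules join, part of their translation and rotation turns into new vibrations, which add to the product side's zero-point energy. Leaving the class aside and counting all 22,029 computed steps in which two molecules become one, none larger than 28 non-hydrogen atoms, the middle one of the corrections is +4.5 kcal/mol; four in five stay between +3.4 kcal/mol and +5.6 kcal/mol; so a step of no known class is estimated by its electronic reaction energy plus 4.5 kcal/mol, with 1.1 kcal/mol as the margin. That margin comes from the classes counted, most of them cycloadditions, and holds less often outside them. The 52 steps counted for this class have their median correction at +3.4 kcal/mol, and four in five of the corrections lie between +3.2 kcal/mol and +3.7 kcal/mol; this step's own correction lies inside that range. Knowing the class sharpens the estimate: add 3.4 kcal/mol to the electronic reaction energy of a further step to reach the one with zero-point energy, margin 0.3 kcal/mol (how far that range reaches from its median); it is the correction's spread that the margin measures: how accurate the reaction energy is at this level is another matter. Worked on this step, the rule by the count of molecules gives -28.9 kcal/mol; computed: -30.1 kcal/mol; 1.2 kcal/mol apart, outside the count's margin of 1.1 kcal/mol. The class's rule yields -33.4 kcal/mol plus 3.4 kcal/mol, that is -30.0 kcal/mol, and leaves 0.1 kcal/mol to the computed -30.1 kcal/mol: inside the class's margin of 0.3 kcal/mol; on this step the class's rule is the closer of the two.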